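Notes to self on this pair of ketenes. What the forecaster could not see: any number from the calculation. What it could see: the structures and the bonds that change.

The step as drawn is `CC(Cl)=[C:8]=[O:5].C[C:9](F)=[C:6]=O>>C/C(Cl)=[C:8]1\[O:5][C:6](=O)[C@:9]1(C)F`. The step drawn here, read from left to right, is a [2+2] cycloaddition of two ketenes to a 4-alkylidene beta-lactone (the diketene type). Partner A is `CC(Cl)=[C:8]=[O:5]`, which bears O5 and C8, and partner B is `C[C:9](F)=[C:6]=O`, which bears C6 and C9.

Reading the structures, partner A carries chlorine and a methyl group on its terminal carbon, and C8 is its central carbon. C9, the terminal carbon of partner B, carries fluorine and a methyl group, and C6 is the central carbon next to it. Two bonds form, C9-C8 and C6-O5. C9-C6 drops to a single bond, and C8-O5 drops to a single bond. In the drawn product, C8, O5, C6 and C9 make a four-membered ring. The chlorine-bearing carbon stays outside that ring, joined to C8 by a double bond.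

The forecaster reasoned that the terminal carbon of a ketene was the nucleophilic end and the central carbon the electrophilic end. It expected C9 to attack C8 as the natural first event, and it expected O5 to swing onto C6 only later. C9-C8 should be clearly forming at the transition state yet short of its final length. C6-O5 should stay long, and that distance should reflect its lagging formation. One bond partly made and the other hardly begun should put the transition state early on the path.

For the barrier, the forecaster thought chlorine on partner A would make C8 a better electrophile. It expected fluorine to lower the nucleophilicity of C9. It expected the methyl groups to hinder the approach, and it judged that these effects would partly cancel. The forecaster argued that bringing two molecules together would add an entropic penalty on top of the electronic barrier.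

Now the calculation, beginning with what the approach costs. Unless something else is named, an energy here is a free energy (harmonic, 1 M) at M06-2X/def2-TZVP on geometries from B3LYP-D3(BJ)/def2-SVP in the gas phase, and a barrier is counted from the separated molecules. The 16.9 kcal/mol of electronic energy to distort partner A, the 10.3 kcal/mol of electronic energy to distort partner B and the electronic interaction energy of -17.2 kcal/mol between them add up to the barrier of 10.0 kcal/mol in electronic energy above the separated molecules at B3LYP-D3(BJ)/def2-SVP in the gas phase. Between the two partners, the electronic distortion energy of partner B at B3LYP-D3(BJ)/def2-SVP in the gas phase, 10.3 kcal/mol, is smaller than that of partner A, 16.9 kcal/mol.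

On the free-energy side, the climb comes out as a barrier of 24.7 kcal/mol in free energy (harmonic, 1 M) above the separated molecules at M06-2X/def2-TZVP//B3LYP-D3(BJ)/def2-SVP in the gas phase. The blind forecast of 31.0 kcal/mol for the barrier in free energy (harmonic, 1 M) above the separated molecules at M06-2X/def2-TZVP//B3LYP-D3(BJ)/def2-SVP in the gas phase lies 6.3 kcal/mol over the calculated value. For the step as drawn, the calculation gives a -31.8 kcal/mol reaction energy in free energy (harmonic, 1 M) between the separate, relaxed molecules of the two sides at M06-2X/def2-TZVP//B3LYP-D3(BJ)/def2-SVP in the gas phase.

Next, the frontier orbitals of the two partners. The gap from the HOMO of partner A to the LUMO of partner B at B3LYP-D3(BJ)/def2-SVP, 4.3 eV, and the gap from the HOMO of partner B to the LUMO of partner A at B3LYP-D3(BJ)/def2-SVP, 4.2 eV, are about the same.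

Charge comes after that, and the conventions need fixing here. The charges are IAO charges and the bond orders are of Wiberg's kind, in the IAO basis, at B3LYP-D3(BJ)/def2-SVP. In the charge balance, partner A has taken up 0.33 e of charge at the transition state and partner B has given up 0.33 e of charge at the transition state.

Geometry next. The optimised structure has C9-C8 at 2.01 Å at the transition state, and the forecast of 2.15 Å for C9-C8 is 0.14 Å longer than the calculated value and counts as a hit. The oxygen side of the ring stands at C6-O5 at 2.43 Å, and the forecast of 2.55 Å for C6-O5 is 0.12 Å longer than the calculated value and counts as a hit. The closed ring has C9-C8 at 1.51 Å at the product end of the path and C6-O5 at 1.39 Å.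

How far have the bonds come? The two new bonds carry a C9-C8 bond order of 0.38 at the transition state and a C6-O5 bond order of 0.10. The two bonds drawn double in the ketenes carry a C9-C6 bond order of 1.28 and a C8-O5 bond order of 1.63. Bond by bond, C9-C8 has made 40% of its change in bond order and C6-O5 has made 11% of its change in bond order. The two forming bonds have made 25% of their change in bond order on average, and the blind forecast that the transition state would be early holds: the transition state is early.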